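What could the forecaster see, and what was hidden from it? It saw the two drawn structures, the list of bonds that change, and the level and medium of the calculation. It saw no energy, no length and no bond order.

What do the structures say? The reactant is `C=[C:8]([CH:9]=O)/[C:4](C)=[N:1]/N`, the product `C=[C:8]1[N:1](N)[C:4]1(C)[CH:9]=O`. In the reactant C8 bears a methylene group and the formyl carbon C9, and it is bonded to C4. C4 bears a methyl group and is doubly bonded to N1, which bears an amino group. In the product C8, N1 and C4 make a ring of three atoms, and the formyl group stands on C4. So C4-C9 forms, C8-N1 forms and C8-C9 breaks. The C4-N1 bond drops to a single bond. The four reacting atoms make a ring of four at the transition state.

How high did the forecaster think the barrier would be? The forecaster reasoned that the reactant is stabilised by delocalisation over one shared pi system. It reasoned that the product gives this up for a small ring, so the step should be strongly uphill. The forecaster mistakenly judged the formyl group a poor migrating group, though formyl groups generally migrate readily. It thought that the amino group on N1 would help the nitrogen to attack C8 somewhat. From all this it expected a very large barrier.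

What did it picture at the saddle point? The forecaster argued that a product lying far above the reactant should give a late transition state. It expected C8-C9 to be well stretched but not yet broken. It expected C8-N1 to be substantially but incompletely formed.

What does the saddle point look like in the calculation? The calculation gives 1.56 Å for C4-C9 and 2.44 Å for C8-N1 and 1.81 Å for C8-C9 at the transition state. For what comes next, by bond order is meant the Wiberg bond order in the IAO basis, by charge the IAO charge, at B3LYP-D3(BJ)/def2-SVP on the data set's geometries. On how far each bond has come: C4-C9 has made 82% of its change in bond order at the transition state, C8-C9 has made 49% of its change in bond order, and C8-N1 has made 13% of its change in bond order. For the three as a group, on average the three forming and breaking bonds stand at 48% of their change in bond order. The calculation also gives a bond order of 1.41 for C4-N1.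

How are the energies counted? Here energies are given in electronic energy at B3LYP-D3/TZVP in the gas phase, unless something else is named, and a barrier is counted from the reactant as the data set optimised it on its own. The energies are the RGD1 data set's own, at B3LYP-D3/TZVP; the set assigned the saddle point to this reaction with a trained classifier and reports no path followed from it at a DFT level; bond orders and charges are ours, at B3LYP-D3(BJ)/def2-SVP on the data set's geometries.

How high is the barrier? The calculation gives a barrier of 88.2 kcal/mol in electronic energy at B3LYP-D3/TZVP in the gas phase (above the reactant as the data set optimised it on its own). Between the two sides it gives a reaction energy of 33.3 kcal/mol in electronic energy at B3LYP-D3/TZVP in the gas phase (between the molecules of the two sides, each as the data set optimised it on its own). For the way back it gives a 54.9 kcal/mol reverse barrier in electronic energy at B3LYP-D3/TZVP in the gas phase (above the product as the data set optimised it on its own).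

What became of the guesses? On the barrier: the blind forecast of 56.0 kcal/mol for the barrier in electronic energy at B3LYP-D3/TZVP in the gas phase (above the reactant as the data set optimised it on its own) came out 32.2 kcal/mol too low. On the position of the saddle point: the blind forecast that the transition state would be late does not hold: the saddle point is central. On the closing bond to nitrogen: the blind forecast of 1.95 Å for C8-N1 at the transition state came out 0.49 Å too short. On the bond that the formyl carbon gives up: the forecast of 2.05 Å for C8-C9 came out 0.24 Å too long.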